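One motion, three events: the forecaster pictured the whole step that way on seeing the two structures. I follow that line before I look at anything computed.

I begin with what is drawn. Partner A is `[H]/[N:6]=[CH:8]\O`, which bears N6 and C8, and partner B is `C[C:9]1([CH3:1])C=[N:4]1`, which bears C1, H1, N4 and C9. Partner B has a ring of three atoms, and C9 in it carries two methyl groups. One of them is C1 with its hydrogen H1. In the product the small ring is gone. C8-N4 forms. N6-H1 forms. C1-H1 breaks. C9-N4 breaks. The reacting atoms C1, H1, N6, C8, N4 and C9 close a loop, so the hydrogen has to travel across it.

Now the reasoning of the forecast. The forecaster thought the small ring would be very willing to open. It reasoned that the ring bond from C9 to N4 should therefore be stretched a good way at the top of the climb, with the two atoms still expected to stay in close contact. The forecaster pictured N4 attacking C8 as a nucleophile. The new bond there was expected to be still long at the top. The forecaster judged the removal of the methyl hydrogen to be the costliest part, since the hydrogen would have to reach N6 while the ring opens. It reasoned that an uncatalysed step with so many bonds in motion should carry a high barrier even with help from the ring opening. The forecaster assumed that breaking and making would run roughly side by side, with the hydrogen expected to be in mid-transfer. The forecaster concluded that the transition state would be central.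

That is the forecast. I turn to the calculation, geometry before energy.

I take the ring bond as my starting point. The optimised reactant has C9-N4 at 1.54 Å at the reactant end of the path. At the saddle point I find C9-N4 at 2.13 Å at the transition state. On this ring bond: the forecast of 2.00 Å for C9-N4 was 0.13 Å too short, which counts as a hit.

Next, the new bond between the partners. The saddle point shows C8-N4 at 2.41 Å. Its final value is C8-N4 at 1.45 Å at the product end of the path. The blind forecast of 1.90 Å for C8-N4 at the transition state was 0.51 Å too short.

Then the hydrogen. The computed structure places C1-H1 at 1.39 Å and N6-H1 at 1.30 Å. I note that along the path C1-H1 and N6-H1 change together.

How far has each bond come? I need a convention for that: by bond order is meant the Wiberg bond order in the IAO basis, by charge the IAO charge, at B3LYP-D3(BJ)/def2-SVP. For the ring bond, C9-N4 has made 61% of its change in bond order at the transition state. For the methyl hydrogen, C1-H1 has made 56% of its change in bond order, and on the receiving side N6-H1 has made 49% of its change in bond order. For the link between the partners, C8-N4 has made 18% of its change in bond order. As for the sequence, along the path C9-N4 changes before C8-N4. For this pair of bonds, breaking runs ahead of making, rather than roughly side by side with it as the forecaster assumed. Over the set, the four forming and breaking bonds have made 46% of their change in bond order on average at the transition state. Regarding the place of the saddle point, the blind forecast that the transition state would be central holds: the saddle point is central.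

What does it cost to reach this shape? I fix the convention for energies: unless something else is named, an energy here is an electronic energy at ωB97M-V/def2-TZVP on geometries from B3LYP-D3(BJ)/def2-SVP in the gas phase, and a barrier is counted from the complex of the two partners. I split the climb by partner. In the calculation the electronic distortion energy of partner A at B3LYP-D3(BJ)/def2-SVP in the gas phase, 9.3 kcal/mol, is smaller than that of partner B, 48.0 kcal/mol. Against that cost stands an electronic interaction energy of -30.0 kcal/mol between the two distorted partners at the transition state at B3LYP-D3(BJ)/def2-SVP in the gas phase. The bookkeeping closes: the 9.3 kcal/mol of electronic energy to distort partner A, the 48.0 kcal/mol of electronic energy to distort partner B and the electronic interaction energy of -30.0 kcal/mol between them add up to the barrier of 27.3 kcal/mol in electronic energy above the separated molecules at B3LYP-D3(BJ)/def2-SVP in the gas phase.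

Where does the path end? The far side gives a reaction energy in electronic energy between the minima at the two ends of the path at ωB97M-V/def2-TZVP//B3LYP-D3(BJ)/def2-SVP in the gas phase that comes to -21.0 kcal/mol.

Now the height itself. The climb comes out as a barrier in electronic energy above the complex of the two partners at ωB97M-V/def2-TZVP//B3LYP-D3(BJ)/def2-SVP in the gas phase that comes to 49.9 kcal/mol. For the height, the blind forecast of 38.0 kcal/mol for the barrier in electronic energy above the complex of the two partners at ωB97M-V/def2-TZVP//B3LYP-D3(BJ)/def2-SVP in the gas phase was 11.9 kcal/mol too low.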